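The forecaster could see the structures and the bonds that change, and no number of the calculation. The reaction as drawn is `[NH:9]=[CH2:5].C=C(C)[CH:2]([OH:4])[C:3](=C)C>>C=C(C)[CH:2]=[O:4].C=[C:3](C)[CH2:5][NH2:9]`. Partner A is `C=C(C)[CH:2]([OH:4])[C:3](=C)C`, which bears H4, C2, C3 and O4, and partner B is `[CH2:5]=[NH:9]`, which bears C5 and N9.

What do the drawings show? C2 bears the hydroxyl oxygen O4 with H4, and two isopropenyl groups, one of them attached through C3. C5 and N9 are doubly bonded in an imine with no substituent on either atom. Across the step C5-C3 and N9-H4 form, C3-C2 and H4-O4 break, C2-O4 rises to a double bond and C5-N9 drops to a single bond. The atoms N9, C5, C3, C2, O4 and H4 make up a ring of six atoms at the transition state.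

How high should the barrier be? The forecaster mistakenly reasoned that an electron deficiency developing at C3 would spread into an adjacent double bond; C3 is in fact vinylic, a carbon of the double bond itself, and not allylic. It reasoned that the new carbonyl at C2 would gain from conjugation with its own vinyl group. The forecaster concluded that the barrier should stay under that of a plain hydrocarbon shift of this kind. The forecaster argued that a full carbon-carbon single bond would still have to break while the new one was unfinished. It guessed a barrier from that balance.

What should the saddle point look like? The forecaster pictured C5-C3 as still long there. It reasoned that H4 would be roughly shared between O4 and N9. The forecaster judged the step close to thermoneutral with a carbonyl gained and an imine lost. It concluded that the transition state should sit near the middle of the path.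

What does the climb cost? What follows is electronic energy at M06-2X/def2-TZVP on geometries from B3LYP-D3(BJ)/def2-SVP in the gas phase wherever nothing else is named, with each barrier counted from the separated molecules. The step as a whole carries a -12.3 kcal/mol reaction energy in electronic energy between the separate, relaxed molecules of the two sides at M06-2X/def2-TZVP//B3LYP-D3(BJ)/def2-SVP in the gas phase. At this level, between the separate molecules, the step lies further downhill than the forecaster's guess of close to thermoneutral. At the saddle point, the 89.7 kcal/mol of electronic energy to distort partner A, the 11.3 kcal/mol of electronic energy to distort partner B and the electronic interaction energy of -65.3 kcal/mol between them add up to the barrier of 35.7 kcal/mol in electronic energy above the separated molecules at B3LYP-D3(BJ)/def2-SVP in the gas phase. The barrier itself comes to a 46.8 kcal/mol barrier in electronic energy above the separated molecules at M06-2X/def2-TZVP//B3LYP-D3(BJ)/def2-SVP in the gas phase. The blind forecast of 32.0 kcal/mol for the barrier in electronic energy above the separated molecules at M06-2X/def2-TZVP//B3LYP-D3(BJ)/def2-SVP in the gas phase came out 14.8 kcal/mol too low.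

How long is the new carbon-carbon bond? The optimised structures have C5-C3 measuring 1.52 Å at the product end of the path and C5-C3 measuring 2.04 Å at the transition state. The forecast of 2.20 Å for C5-C3 came out 0.16 Å too long.

And the new bond from nitrogen to hydrogen? The computed path has N9-H4 measuring 1.02 Å at the product end of the path and N9-H4 measuring 1.10 Å at the transition state. The forecast of 1.25 Å for N9-H4 came out 0.15 Å too long.

Which way does charge run between the partners? Bond orders are Wiberg bond orders in the IAO basis and charges are IAO charges, at B3LYP-D3(BJ)/def2-SVP. The gap from the HOMO of partner B to the LUMO of partner A at B3LYP-D3(BJ)/def2-SVP, 7.3 eV, is larger than the gap from the HOMO of partner A to the LUMO of partner B at B3LYP-D3(BJ)/def2-SVP, 6.5 eV. Partner B has given up 0.07 e of charge at the transition state, and partner A has taken up 0.07 e of charge at the transition state.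

How far have the bonds come at the saddle point? The two bonds that break open the question. The path starts from C3-C2 measuring 1.53 Å at the reactant end of the path and reaches C3-C2 measuring 1.83 Å at the transition state. Likewise it starts from H4-O4 measuring 0.98 Å at the reactant end of the path and reaches H4-O4 measuring 1.43 Å at the transition state. In bond orders the calculation has a bond order of 0.44 for C5-C3 and a bond order of 0.66 for N9-H4. Alongside them stand a bond order of 0.62 for C3-C2 and a bond order of 0.23 for H4-O4. C5-C3 stands at 45% of its change in bond order, and N9-H4 stands at 70% of its change in bond order. C3-C2 stands at 36% of its change in bond order, and H4-O4 stands at 73% of its change in bond order. The path runs in one stage, and along the path H4-O4 changes before C3-C2. The four forming and breaking bonds have made 56% of their change in bond order on average at the transition state, with a synchronicity of 0.81 at the transition state. The blind forecast that the transition state would be central holds: the saddle point is central.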